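`[H]/[N:1]=[CH:8]/[CH:7](C)[C:5](C)(O)[OH:9]`

Six bonds are involved here. N1-H9 forms, O9-H9 breaks and C5-C7 breaks. C5-O9 rises to a double bond, C8-C7 rises to a double bond, and N1-C8 drops to a single bond. The starting material is `[H]/[N:1]=[CH:8]/[CH:7](C)[C:5](C)(O)[OH:9]`. It carries an imine nitrogen N1 at one end. At the other end sits C5, which bears a methyl group and two hydroxyl groups. One of these hydroxyl groups is O9 with its hydrogen H9. Between the two ends lie C8 and C7. Count the chain through: N1, C8, C7, C5, O9, H9. When H9 reaches across to N1, these atoms close a loop, and at the saddle point the reacting atoms form a ring of six atoms. The molecule then falls into two parts, the acid `CC(=O)O` and the enamine `C/C=C/N`.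

The geometries of the saddle point and of the minima on both sides were optimised at B3LYP-D3(BJ)/def2-SVP. The other levels are single points on those geometries. As somebody who makes compounds and reads such numbers in papers, I have two plain questions. How high is the climb for this fragmentation? How much does the answer move when the same geometries are handed to another level?

A word on conventions comes in at this point: what follows is electronic energy at B3LYP-D3(BJ)/def2-SVP in the gas phase wherever nothing else is named, with each barrier counted from the minimum at the reactant end of the path. For the climb, the calculation gives a 22.8 kcal/mol barrier in electronic energy above the minimum at the reactant end of the path at B3LYP-D3(BJ)/def2-SVP in the gas phase. With the same functional and basis set, taken without the dispersion term, the calculation gives a 22.8 kcal/mol barrier in electronic energy above the minimum at the reactant end of the path at B3LYP/def2-SVP//B3LYP-D3(BJ)/def2-SVP in the gas phase. With the other functional and the other basis set, it gives a 28.2 kcal/mol barrier in electronic energy above the minimum at the reactant end of the path at ωB97M-V/def2-TZVP//B3LYP-D3(BJ)/def2-SVP in the gas phase.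

Next come the energies of the step as a whole, in the same order of levels. The calculation gives a reaction energy of -13.7 kcal/mol in electronic energy between the minima at the two ends of the path at B3LYP-D3(BJ)/def2-SVP in the gas phase. The second level gives a reaction energy of -17.1 kcal/mol in electronic energy between the minima at the two ends of the path at B3LYP/def2-SVP//B3LYP-D3(BJ)/def2-SVP in the gas phase. The third level gives a reaction energy of -8.6 kcal/mol in electronic energy between the minima at the two ends of the path at ωB97M-V/def2-TZVP//B3LYP-D3(BJ)/def2-SVP in the gas phase.

That leaves the shifts of the climb against the level of the geometries. According to the calculation, going from B3LYP-D3(BJ)/def2-SVP to B3LYP/def2-SVP//B3LYP-D3(BJ)/def2-SVP, in electronic energy in the gas phase, moves the barrier, counted from the minimum at the reactant end of the path, by 0.0 kcal/mol, which counts as about the same. According to the calculation again, going from B3LYP-D3(BJ)/def2-SVP to ωB97M-V/def2-TZVP//B3LYP-D3(BJ)/def2-SVP, in electronic energy in the gas phase, raises the barrier, counted from the minimum at the reactant end of the path, by 5.4 kcal/mol.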